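Which bonds have to be made and which broken, and between which labelled atoms? Read them off the reaction as drawn: `O=c1o[cH:2][c:3](C(F)(F)F)[cH:4][cH:9]1.CS[C:8]#[C:1]C>>CS[C:8]1=[C:1](C)[C@H:2]2OC(=O)[C@@H:9]1[CH:4]=[C:3]2C(F)(F)F`. As drawn, from left to right, this step is a Diels-Alder reaction of a 2-pyrone with an alkyne.

You have two molecules. The pyrone is a six-membered ring of five carbons and one oxygen: the carbonyl carbon, the ring oxygen, then C2, C3, C4 and C9, and C9 closes back onto the carbonyl carbon. C2, C4 and C9 each carry one hydrogen, and C3 carries the trifluoromethyl group. The alkyne has C8 and C1 joined by the triple bond, with a methylthio group on C8 and a methyl group on C1.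

What has to be made? C9-C8 forms and C2-C1 forms: C9 of the pyrone bonds to the sulfur-bearing alkyne carbon, and C2 bonds to the methyl-bearing one. What has to be broken? No bond breaks outright in this step; the remaining changes are changes of order. C8-C1 goes from a triple bond to a double bond. Within the pyrone ring, C3-C2 drops to a single bond, C9-C4 drops to a single bond, and C4-C3 rises to a double bond.

What is new in the product? A six-membered carbon ring, C9, C8, C1, C2, C3 and C4, holds the double bonds C8-C1 and C4-C3, and the ring oxygen and the carbonyl carbon now span C2 and C9 as a lactone bridge. C2 and C9 are bridgehead carbons, each still with its hydrogen.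

Counted from the separated molecules: electronic energies, gas phase, geometries from B3LYP-D3(BJ)/def2-SVP throughout. From B3LYP/def2-SVP to B3LYP-D3(BJ)/def2-SVP this step's barrier goes from 23.7 kcal/mol to 12.5 kcal/mol: by -11.2 kcal/mol. Eight of ten of the 163 steps of its class computed alike show a move between -11.0 kcal/mol and -8.7 kcal/mol, with a median of -9.9 kcal/mol: this step lies under the lower end of that span. The barrier at B3LYP/def2-SVP with the class's median added came within 1.2 kcal/mol of the barrier at B3LYP-D3(BJ)/def2-SVP in eight of ten or more of these steps: allow for as much on a next step of the class. For this step the sum is 13.8 kcal/mol and the barrier at B3LYP-D3(BJ)/def2-SVP 12.5 kcal/mol: 1.3 kcal/mol apart, outside the allowance; taken as it is, the barrier at B3LYP/def2-SVP misses that at B3LYP-D3(BJ)/def2-SVP by 11.2 kcal/mol; this step is itself among the 163 steps counted. B3LYP-D3(BJ)/def2-SVP puts this step's barrier too low: on the same geometries ωB97M-V/def2-TZVP gives 21.2 kcal/mol.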